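`CCC[C:9](C)([CH3:2])[Se@@:1](C)=[O:5]>>CCC[C:9](C)=[CH2:2].C[Se:1][OH:5]`

`C[Se@:1](=[O:5])[C:9](C)(CCC(F)(F)F)[CH3:2]>>C[Se:1][OH:5].C[C:9](CCC(F)(F)F)=[CH2:2]`

The two reactions drawn here belong to one class: read from left to right, each is a selenoxide syn elimination.

The single change between the two structures lies at the end of the carbon chain: the terminal methyl group of the methyl member is a trifluoromethyl group in the trifluoromethyl member. Each reactant is a selenoxide. Its selenium atom, Se1, carries a methyl group, the oxygen O5 and the tertiary carbon C9. Besides Se1, C9 bears two methyl groups, one of which is C2 with its hydrogen H2, and the chain that ends in the changed group. The drawn bond changes are the same in both members: the H2-O5 bond forms, the H2-C2 bond breaks and the C9-Se1 bond breaks, while C2-C9 rises to a double bond and Se1-O5 drops to a single bond. The changed group stands on no reacting atom and next to none: two methylene groups separate it from C9. The methyl member gives the alkene `[CH2:2]=[C:9](C)CCC`, and the trifluoromethyl member gives the alkene `[CH2:2]=[C:9](C)CCC(F)(F)F`, with C2 as the methylene end in each. The selenium product of both is `C[Se:1][OH:5]`, in which Se1 carries its methyl group and O5, and O5 carries the former H2.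

For either member a barrier is the height above the reactant at its lowest located minimum; the numbers compared are electronic energies in the gas phase; the geometries come from B3LYP-D3(BJ)/def2-SVP for both levels; a gap is called only where it is larger than 1.0 kcal/mol.

At B3LYP-D3(BJ)/def2-SVP the barrier is 16.7 kcal/mol for the methyl member and 18.1 kcal/mol for the trifluoromethyl member: the two lie 1.4 kcal/mol apart, and the methyl member has the lower barrier.

At ωB97M-V/def2-TZVP one finds a barrier of 24.6 kcal/mol for the methyl member and of 25.7 kcal/mol for the trifluoromethyl member, a gap of 1.1 kcal/mol with the methyl member as the lower.

With the change of level the methyl member's barrier moves by +7.9 kcal/mol and the trifluoromethyl member's by +7.6 kcal/mol: the gap (the trifluoromethyl member's barrier less the methyl member's) goes from +1.4 kcal/mol to +1.1 kcal/mol and so moves by 0.3 kcal/mol.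

Over 76 counted pairs, made of 74 reactions of this class, the same change of level moves a barrier by 7.8 kcal/mol in the median and a pair's gap by 0.9 kcal/mol, sizes without sign; eight of ten gaps move by 1.8 kcal/mol or less; of the 50 pairs whose gap is called at B3LYP-D3(BJ)/def2-SVP, the order at ωB97M-V/def2-TZVP is the same in 39, the reverse in none and too close to call in 11; the class's count takes in this pair too.

Should a further pair of this class come up, what the gap is at B3LYP-D3(BJ)/def2-SVP serves as the estimate at ωB97M-V/def2-TZVP, and eight of ten stay within 1.8 kcal/mol of that; a barrier by itself moves by 7.8 kcal/mol in the median, at least twice as far as a gap (0.9 kcal/mol); these numbers are on the change of level alone, not on how true either level is.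

For this pair the gap's move is 0.3 kcal/mol: within the 1.8 kcal/mol that covers eight cases of ten; and the order stands: the lower barrier is the methyl member's at B3LYP-D3(BJ)/def2-SVP and at ωB97M-V/def2-TZVP.

How often such an estimate holds was counted on some computed cases of the class; for further cases it may hold less often.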